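The step `C[CH:2]=[N+:7]=[N-:3].COc1ccccc1C[C:8]#[CH:9]>>COc1ccccc1C[C:8]1=[CH:9][C@H:2](C)[N:7]=[N:3]1` has two bonds to make, C2-C9 and N3-C8, and none is drawn as broken outright. C2-N7 drops to a single bond. C9-C8, a triple bond in `[CH:9]#[C:8]Cc1ccccc1OC`, stands as a double bond in `COc1ccccc1C[C:8]1=[CH:9][C@H:2](C)[N:7]=[N:3]1`. C2 carries the methyl group, C8 carries the methylene link to the methoxyphenyl ring, and C9 keeps its hydrogen. C2 is joined to C9 and N3 to C8, so a ring of five atoms closes from C2, N7, N3, C8 and C9. The step drawn here, read from left to right, is a 1,3-dipolar cycloaddition of a diazo compound to an alkyne. At the saddle point the reacting atoms form a ring of five atoms. This saddle point and the minima on both sides were optimised at B3LYP-D3(BJ)/def2-SVP, and each other level named below is a single point on those structures. How high is the barrier at the level of the optimisation, what energy separates the two sides, and how far do those numbers differ from level to level? The level is B3LYP-D3(BJ)/def2-SVP in the gas phase, the energies are given in electronic energy and a barrier is counted from the separated molecules, unless something else is named. For the path from the two reactant molecules to the saddle point, the calculation gives an 11.1 kcal/mol barrier at B3LYP-D3(BJ)/def2-SVP in the gas phase, in electronic energy, above the separated molecules. The complete step comes out with a reaction energy of -58.5 kcal/mol at B3LYP-D3(BJ)/def2-SVP in the gas phase, in electronic energy, between the separate, relaxed molecules of the two sides.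

What does a single point with another basis set and a level of the same name family make of these structures? The saddle point now stands at a 15.2 kcal/mol barrier at B3LYP/6-31G(d)//B3LYP-D3(BJ)/def2-SVP in the gas phase, in electronic energy, above the separated molecules. For the two sides, the computed value is a reaction energy of -56.0 kcal/mol at B3LYP/6-31G(d)//B3LYP-D3(BJ)/def2-SVP in the gas phase, in electronic energy, between the separate, relaxed molecules of the two sides. In electronic energy in the gas phase, the change from B3LYP-D3(BJ)/def2-SVP to B3LYP/6-31G(d)//B3LYP-D3(BJ)/def2-SVP raises the barrier, counted from the separated molecules, by 4.1 kcal/mol.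

A different name comes next, on the same basis set as the optimisation. Here the saddle point has a 10.4 kcal/mol barrier at PBE0-D3(BJ)/def2-SVP//B3LYP-D3(BJ)/def2-SVP in the gas phase, in electronic energy, above the separated molecules. The two sides are separated by a reaction energy of -67.3 kcal/mol at PBE0-D3(BJ)/def2-SVP//B3LYP-D3(BJ)/def2-SVP in the gas phase, in electronic energy, between the separate, relaxed molecules of the two sides. In electronic energy in the gas phase, the change from B3LYP-D3(BJ)/def2-SVP to PBE0-D3(BJ)/def2-SVP//B3LYP-D3(BJ)/def2-SVP moves the barrier, counted from the separated molecules, by 0.7 kcal/mol: the two values count as about the same.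

The last two levels carry related names, and the basis set differs between them. The first of the pair yields a 14.1 kcal/mol barrier at ωB97X-D/def2-SVP//B3LYP-D3(BJ)/def2-SVP in the gas phase, in electronic energy, above the separated molecules. Its value for the complete step is a reaction energy of -64.5 kcal/mol at ωB97X-D/def2-SVP//B3LYP-D3(BJ)/def2-SVP in the gas phase, in electronic energy, between the separate, relaxed molecules of the two sides. In electronic energy in the gas phase, the change from B3LYP-D3(BJ)/def2-SVP to ωB97X-D/def2-SVP//B3LYP-D3(BJ)/def2-SVP raises the barrier, counted from the separated molecules, by 3.0 kcal/mol. The second of the pair, the one with the triple-zeta basis set, yields a 14.3 kcal/mol barrier at ωB97M-V/def2-TZVP//B3LYP-D3(BJ)/def2-SVP in the gas phase, in electronic energy, above the separated molecules. For the complete step it gives a reaction energy of -61.4 kcal/mol at ωB97M-V/def2-TZVP//B3LYP-D3(BJ)/def2-SVP in the gas phase, in electronic energy, between the separate, relaxed molecules of the two sides. In electronic energy in the gas phase, the change from B3LYP-D3(BJ)/def2-SVP to ωB97M-V/def2-TZVP//B3LYP-D3(BJ)/def2-SVP raises the barrier, counted from the separated molecules, by 3.2 kcal/mol.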